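How close can someone come to this transition state from the structures alone, with no calculation to lean on?

Let us start with what the forecaster had. It could see the structures, the bonds that change, the level and the medium, and it could see no number of the calculation. Here is the reaction as drawn: `c1cc([N+:9]#[C-:10])co1.C[c:6]1[n:5][n:1][c:4](C)[n:3][n:8]1>>C[C@:6]12/[C:10](=[N:9]\c3ccoc3)[C@:4](C)([N:1]=[N:5]1)[N:3]=[N:8]2`. As drawn, from left to right, this step is a [4+1] cycloaddition of an isocyanide to a 1,2,4,5-tetrazine. Partner A is `[C-:10]#[N+:9]c1ccoc1`, which bears N9 and C10, and partner B is `C[c:6]1[n:5][n:1][c:4](C)[n:3][n:8]1`, which bears N1, N3, C4, N5, C6 and N8.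

Now read the drawing atom by atom. C10 is the terminal carbon of the isocyanide, and N9 joins it to the furan ring. In the six-membered ring of partner B, C4 and C6 each carry a methyl group and stand opposite each other, with N1-N5 on one side and N8-N3 on the other. C10-C6 and C10-C4 form, so C10 ends up bridging C4 and C6. N1-N5 and N8-N3 rise to double bonds, while C6-N8, C6-N5, N3-C4 and C4-N1 drop to single bonds and N9-C10 drops from a triple to a double bond.

The forecaster pictured C10 as a carbon with a lone pair and a nearly empty orbital. It expected C10 to lean toward one ring carbon in a nucleophilic fashion, while the second bond would lag. The forecaster assumed the shorter bond at C4 and the longer one at C6, and it judged that choice arbitrary. The forecaster concluded that the transition state would be central given the pyramidalization it mistakenly thought was required at C10, which becomes a planar imine carbon while C4 and C6 pyramidalize. The forecaster reasoned that the ring would welcome a nucleophilic carbon. It expected the methyl groups on C4 and C6 to make the step somewhat slower than for an unsubstituted ring. It expected an entropy penalty for bringing two molecules together to weigh on the barrier in free energy.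

Now to the calculation. The optimised saddle point has a single imaginary frequency of 325i cm-1, and its geometry begins with a C10-C6 distance of 2.06 Å at the transition state. The forecast of 2.50 Å for C10-C6 was 0.44 Å too long. The other forming bond appears with a C10-C4 distance of 2.04 Å. The forecast of 2.12 Å for C10-C4 was 0.08 Å too long, which counts as a hit. Those two bonds finish with a C10-C6 distance of 1.58 Å at the product end of the path and a C10-C4 distance of 1.56 Å.

Distance is one gauge, and there is a second one to look at. By bond order is meant the Wiberg bond order in the IAO basis, by charge the IAO charge, at B3LYP-D3(BJ)/def2-SVP. The forming bonds show a C10-C6 bond order of 0.37 at the transition state and a C10-C4 bond order of 0.38. Around the ring, the nitrogen-nitrogen bonds show an N8-N3 bond order of 1.60 and an N1-N5 bond order of 1.60. The ring bonds at C6 show a C6-N8 bond order of 1.19 and a C6-N5 bond order of 1.19. The two forming bonds have made 43% of their change in bond order on average. The saddle point has a synchronicity of 1.00 at the transition state. The guess that one forming bond would lag behind the other does not hold for this saddle point. As for where it lies on the path, the blind forecast that the transition state would be central holds: the saddle point is central. Along the path the bonds change in one stage.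

The orbitals of the separated partners come next. The gap from the HOMO of partner A to the LUMO of partner B at B3LYP-D3(BJ)/def2-SVP, 4.2 eV, is smaller than the gap from the HOMO of partner B to the LUMO of partner A at B3LYP-D3(BJ)/def2-SVP, 5.3 eV. At the saddle point, partner A has given up 0.18 e of charge at the transition state, and partner B has taken up 0.18 e of charge at the transition state. The atom C10 shows -0.09 e on C10 at the reactant end of the path and 0.07 e on C10 at the transition state.

That leaves the cost of reaching this geometry. Barriers are counted from the separated molecules; unless something else is named they are given in free energy (harmonic, 1 M), in the gas phase, at ωB97M-V/def2-TZVP//B3LYP-D3(BJ)/def2-SVP. The electronic distortion energy of partner A at B3LYP-D3(BJ)/def2-SVP in the gas phase, 0.1 kcal/mol, is smaller than that of partner B, 31.0 kcal/mol. Against that distortion stands an electronic interaction energy of -17.0 kcal/mol between the two distorted partners at the transition state at B3LYP-D3(BJ)/def2-SVP in the gas phase. The electronic profile peaks with a 14.0 kcal/mol barrier in electronic energy above the separated molecules at B3LYP-D3(BJ)/def2-SVP in the gas phase. Across the whole step, the calculation has a reaction energy in free energy (harmonic, 1 M) between the separate, relaxed molecules of the two sides at ωB97M-V/def2-TZVP//B3LYP-D3(BJ)/def2-SVP in the gas phase that comes to 7.9 kcal/mol. In free energy, the step has to pass a 29.0 kcal/mol barrier in free energy (harmonic, 1 M) above the separated molecules at ωB97M-V/def2-TZVP//B3LYP-D3(BJ)/def2-SVP in the gas phase. The blind forecast of 23.0 kcal/mol for the barrier in free energy (harmonic, 1 M) above the separated molecules at ωB97M-V/def2-TZVP//B3LYP-D3(BJ)/def2-SVP in the gas phase was 6.0 kcal/mol too low.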